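Bonds to make and break, with the labels of `C[C:7](=[CH2:3])[CH-:5][N+:2]#[C:6]c1ccc(F)cc1>>C[C:7]1=[CH:5][N:2]=[C:6](c2ccc(F)cc2)[CH2:3]1`: C6-C3 forms, and the drawing breaks no bond. That new bond closes a ring, and around it the drawn bond types shift. C7-C3 drops to a single bond. C5-C7 rises to a double bond. C6-N2 is drawn triple on the left and double on the right. C5-N2 is drawn single on both sides.

Now the left side, atom by atom. C3 is the terminal methylene, double-bonded to C7. C7 carries the methyl group. C5 carries one hydrogen and the formal negative charge, N2 carries the formal positive charge, and C6 bears the para-fluorophenyl ring. The chain runs C3, C7, C5, N2, C6, and its two ends are the atoms that bond.

The right side, read the same way: C6 and N2 share one double bond, C5 and C7 share the other, and C3 links C6 to C7 through single bonds. The formal charges are gone. The methyl group and the fluorophenyl ring stay as drawn on both sides. The product holds a five-membered ring with one nitrogen in it.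

As drawn, from left to right, this step is a 1,5-electrocyclisation of a C-vinyl nitrile ylide.

For the energies, read every energy as electronic energy at B3LYP-D3(BJ)/def2-SVP in the gas phase unless the sentence names something else, and every barrier as measured from the minimum at the reactant end of the path. For the bonds, bond orders are Wiberg bond orders in the IAO basis. The path has a single stage.

Things to settle, walking from the reactant end toward the product end. Where does the transition state lie? The transition state comes at 32% of the stretch of the path in which the bonds change. How far apart do C6 and C3 stand there, and what is the energy at that spot? Once 32% of the stretch of the path in which the bonds change lies behind, the electronic energy at B3LYP-D3(BJ)/def2-SVP in the gas phase has come to 11.2 kcal/mol above the minimum at the reactant end of the path; C6-C3 measures 2.45 Å (bond order 0.31).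

How high is the barrier? In the calculation the climb comes out as a barrier of 11.2 kcal/mol at B3LYP-D3(BJ)/def2-SVP in the gas phase, in electronic energy, above the minimum at the reactant end of the path. Beside it stands a barrier of 9.4 kcal/mol at ωB97M-V/def2-TZVP//B3LYP-D3(BJ)/def2-SVP in the gas phase, in electronic energy, above the minimum at the reactant end of the path.

How far has the bond change come at the transition state? Judged by how far the bond change has come at the transition state, 25% (under 40% early, over 60% late), the transition state is early; the per cent of the stretch says where it lies on the way, which is another measure. At what point of the stretch is C6-C3 half changed? C6-C3 is half changed at 51% of the stretch of the path in which the bonds change.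

And how do C6 and C3 stand toward the close of that stretch? Once 96% of the stretch of the path in which the bonds change lies behind, the electronic energy at B3LYP-D3(BJ)/def2-SVP in the gas phase has come to 25.3 kcal/mol below the minimum at the reactant end of the path; C6-C3 measures 1.68 Å (bond order 0.94). From the point at 96% of that stretch the energy has 18.6 kcal/mol yet to fall to the minimum at the product end of the path. The calculation gives a reaction energy of -43.9 kcal/mol at B3LYP-D3(BJ)/def2-SVP in the gas phase, in electronic energy, between the minima at the two ends of the path. On the same geometries the more reliable ωB97M-V/def2-TZVP gives this step a reaction energy of -51.0 kcal/mol.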